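Bonds to sort out, straight off the drawing: `CC[N+:6](=[CH2:9])[C-:3](C#N)[C:2](C1CC1)=[O:5]>>CC[N:6]1[CH2:9][O:5][C:2](C2CC2)=[C:3]1C#N`. C9-O5 forms. No bond is drawn as breaking outright. N6-C9 drops to a single bond, C2-O5 drops to a single bond, and C3-C2 rises to a double bond. So the whole change is one new link plus a shuffle of the double bonds around the chain.

As drawn, from left to right, this step is a ring closure of an acyl azomethine ylide to a 4-oxazoline.

What sits where: N6 carries the ethyl group and the formal plus charge, and C9 is a bare methylene end on N6. C3 carries the formal minus charge and the cyano group. C2 holds the cyclopropyl ring and the carbonyl oxygen O5. The chain from C9 through N6, C3 and C2 to O5 bites its own tail, so the product is a neutral five-membered ring with the double bond between C2 and C3, and the cyano group stays on C3.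

Open questions for the saddle point. How close are C9 and O5 there? How far has the new bond come, and where do the other three bonds stand at that moment? How does the charge on the two atoms of the new bond move? A note for later reading: by bond order is meant the Wiberg bond order in the IAO basis, by charge the IAO charge, at B3LYP-D3(BJ)/def2-SVP.

Start with the distance. The optimised saddle point has a C9-O5 distance of 1.99 Å at the transition state, to set beside a C9-O5 distance of 1.46 Å at the product end of the path. In terms of progress, C9-O5 has made 37% of its change in bond order at the transition state. The structure carries a C9-O5 bond order of 0.39 and an N6-C9 bond order of 1.43. The remaining two bonds stand at a C2-O5 bond order of 1.40 and a C3-C2 bond order of 1.34.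

Now the charges on the two ends of the new bond. The methylene end starts as C9 with a charge of -0.19 e at the reactant end of the path and appears as C9 with a charge of -0.02 e at the transition state. The oxygen end starts as O5 with a charge of -0.50 e at the reactant end of the path and appears as O5 with a charge of -0.46 e at the transition state.

Where does this point lie between the two ends? This is an early transition state, and the path has a single stage.

Next, the energies. Convention for everything below: energies are given in free energy (low modes after Grimme, 1 atm) at ωB97M-V/def2-TZVP//B3LYP-D3(BJ)/def2-SVP in the gas phase and a barrier is counted from the minimum at the reactant end of the path, unless something else is named. How high is the climb? The calculation gives a barrier of 7.7 kcal/mol at ωB97M-V/def2-TZVP//B3LYP-D3(BJ)/def2-SVP in the gas phase, in free energy (low modes after Grimme, 1 atm), above the minimum at the reactant end of the path. Does a continuum around the molecule move it? The barrier, counted from the reactant at its lowest located minimum, moves by 0.4 kcal/mol on the way from the gas phase into the SMD (solvation model based on density) continuum model of acetonitrile, at B3LYP-D3(BJ)/def2-SVP, in electronic energy: the two values count as about the same.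

Where does the step end? The closed ring comes out with a reaction energy of -6.1 kcal/mol at ωB97M-V/def2-TZVP//B3LYP-D3(BJ)/def2-SVP in the gas phase, in free energy (low modes after Grimme, 1 atm), between the minima at the two ends of the path.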